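In `[CH2:6]=[N+:5]=[N-:2]` the methylene carbon C6 carries two hydrogens and is joined to the central nitrogen N5, which bears the formal positive charge; the terminal nitrogen N2 bears the formal negative charge. In `C[C:7](CO)=[CH2:1]` the alkene carbon C1 is an unsubstituted methylene end, while C7 carries a methyl group and a hydroxymethyl group.

The product is `C[C@:7]1(CO)[N:2]=[N:5][CH2:6][CH2:1]1`, a ring of five atoms as drawn. To reach it, C6-C1 forms and N2-C7 forms. C1-C7 drops to a single bond, and C6-N5 drops to a single bond. In the product C7 holds four different neighbours: the methyl group, the hydroxymethyl group, C1 and N2.

At the transition state the reacting atoms form a ring of five atoms. Several things are open. How high is the climb? Where on the path does the transition state lie? How do the two new bonds stand at the points along the way? Does the path pass through one stage or through several?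

Two conventions come in here. For the energies, barriers are counted from the complex of the two partners; unless something else is named they are given in electronic energy, in the gas phase, at B3LYP-D3(BJ)/def2-SVP. For the bonds, bond orders are Wiberg bond orders in the IAO basis.

The walk starts at the reactant end, and the things to look at there are the two gaps between the partners, from C6 to C1 and from N2 to C7. The calculation finds that at 2% of the stretch of the path in which the bonds change the electronic energy at B3LYP-D3(BJ)/def2-SVP in the gas phase is 11.3 kcal/mol above the complex of the two partners, with C6-C1 at 2.65 Å (bond order 0.06), N2-C7 at 2.66 Å (0.05).

Where does the top of the path come? In the computed path the transition state comes at 34% of the stretch of the path in which the bonds change. Judged by how far the bond changes have come, the transition state is early.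

How high is that top? The path's own level yields a barrier in electronic energy above the complex of the two partners at B3LYP-D3(BJ)/def2-SVP in the gas phase that comes to 19.8 kcal/mol. A single-point energy on the same geometry yields a barrier in electronic energy above the complex of the two partners at ωB97M-V/def2-TZVP//B3LYP-D3(BJ)/def2-SVP in the gas phase that comes to 21.5 kcal/mol.

What of the two new bonds beyond the top? Each has its own midpoint on the path. For the carbon-carbon bond, C6-C1 is half changed at 43% of the stretch of the path in which the bonds change. For the nitrogen-carbon bond, N2-C7 is half changed at 52% of that stretch.

Is there a resting place anywhere between the two ends? According to the calculation, the path has a single stage.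

What remains is the product side. The same two distances are the things to watch there, now as ring bonds, along with the energy against the starting complex. On this side of the path, at 74% of the stretch of the path in which the bonds change the electronic energy at B3LYP-D3(BJ)/def2-SVP in the gas phase is 6.8 kcal/mol below the complex of the two partners, with C6-C1 at 1.70 Å (bond order 0.91), N2-C7 at 2.00 Å (0.67).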